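The part that moves is the link between a carbonyl carbon and the nitrogen attached to it, and you asked what it takes to swing that link around in this pair of drawings. The first is molecule A, `c1c[c:3]([NH:5][C:2](c2cc(c(C)cc2)Nc2ncnc(NC(C)C)c2C#N)=[O:4])n(n1)CC`, and the second is molecule B, `c1cc(CS(=O)(=O)C[C:6](=[O:7])[NH:10][c:8]2c(cc(cc2C)C)C)cc(c1OC)N`. Read the moving part before anything else. In each drawing the carbonyl carbon holds a doubly bonded oxygen and one nitrogen, and that nitrogen holds one hydrogen and one ring carbon. That shared pattern names the motion for us.

The step, each time, is a rotation about the bond from carbon to nitrogen in an N-aryl amide.

The immediate neighbours differ, though. In molecule A, C2 carries a benzene ring, and N5 carries C3, a pyrazole ring carbon whose ring neighbour is the nitrogen bearing an ethyl group. In molecule B, C6 carries a methylene group leading to a sulfonyl group, and N10 carries C8 of a benzene ring with a methyl group on each flanking ring carbon and a third methyl group opposite C8.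

A neural network potential named OrbMol v2 supplied both energies and geometries.

Begin with the first drawing and use the carbonyl oxygen as your landmark. In the first minimum C3 of molecule A stands on the side of O4, and in the second minimum H5 does. C2-N5 of molecule A reads 1.45 Å at the saddle, against 1.38 Å in the first minimum and 1.38 Å in the second minimum. A turn about C3-N5 of molecule A comes with the motion. Now for the cost of that journey.

The scale is gas-phase electronic energy, from the starting form.

The calculation finds a barrier of 14.6 kcal/mol for molecule A.

One starting conformer of each molecule was followed.

The end of molecule A lies at 0.3 kcal/mol against the start, which counts as level. Now read the second drawing the same way, with its carbonyl oxygen as the landmark. C8 and H10 of molecule B trade places: C8 is on the side of O7 in the first minimum, H10 in the second minimum. At the transition state C6-N10 of molecule B comes to 1.43 Å; it is 1.36 Å in the first minimum and 1.35 Å in the second minimum. N10-C8 of molecule B turns as well on the way. The search ended at a saddle point 20.6 kcal/mol above the start for molecule B. The end of molecule B lies at 0.4 kcal/mol against the start, which counts as level.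

Molecule B has the higher barrier, 6.0 kcal/mol above that of molecule A.

Keep the whole of each drawing in view when you read that gap. Molecule A has a pyrimidine ring with a cyano group and an isopropylamino group, joined through a nitrogen to its benzene ring, while molecule B has its sulfonyl group leading on to a benzene ring with methoxy and amino groups.

These molecules differ in more than the groups beside the axis.

Take the comparison as a statement about these particular paths.

A single saddle point was computed per molecule, and others may exist.

One last word on where the energies come from.

The potential aims to copy ωB97M-V with def2-TZVPD.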